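Bonds to make and break in `C[NH:8][C:7](=O)N[N:3]=[CH2:6]>>C[NH:8][CH2:6][N:3]1N[C:7]1=O`: N8-C6 and C7-N3 have to form, N8-C7 has to break. The steps of its class are taken from two public data sets and computed anew: those in which the same pattern of bonds between the same elements forms, breaks and changes in order.

The reactant `[CH2:6]=[N:3]N[C:7](=O)[NH:8]C` is an open chain, so I'll walk it once from the methyl end. A methyl group sits on N8, and N8 also carries one hydrogen. N8 is bonded to the carbonyl carbon C7, which bears the carbonyl oxygen and, on its other side, an unlabelled nitrogen with one hydrogen of its own. That nitrogen is bonded to N3, and N3 is double-bonded to C6, a methylene end with two hydrogens. C7 therefore stands between two nitrogens, and N3 stands between the unlabelled nitrogen and C6.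

Now the changes. N8-C7 breaks and N8-C6 forms, so N8 trades the carbonyl carbon for the methylene carbon as its partner. C7-N3 forms, and C6-N3 drops to a single bond. All of this happens in the same step, and at the saddle point N8, C7, N3 and C6 form a ring of four atoms. No hydrogen changes place: each one stays on the atom that carries it in the reactant. The methyl group, the carbonyl oxygen and the unlabelled nitrogen keep their places too.

The product is `C[NH:8][CH2:6][N:3]1N[C:7]1=O`. New in it is a ring of three atoms: C7, N3 and the unlabelled nitrogen. C7 now bears the two ring nitrogens and the carbonyl oxygen, N3 bears C6 outside the ring, and C6 links N3 to N8.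

The geometries come from B3LYP-D3(BJ)/def2-SVP; the barriers, electronic energies in the gas phase, count from the minimum at the reactant end of the path. At M06-2X/def2-TZVP this step's barrier is 56.0 kcal/mol, at ωB97M-V/def2-TZVP 54.4 kcal/mol: a move by -1.6 kcal/mol. Over 101 steps of the class, computed alike, that change has a median of -0.8 kcal/mol; its middle eight tenths run from -1.9 kcal/mol to +0.4 kcal/mol: this step lies inside that span. For a next step of this class computed alike: add the class's median to the barrier at M06-2X/def2-TZVP and allow for 1.2 kcal/mol: in eight of ten or more of these steps the sum lay that near the barrier at ωB97M-V/def2-TZVP. This step's own sum, 55.2 kcal/mol, misses its barrier at ωB97M-V/def2-TZVP by 0.8 kcal/mol: within the allowance; without the median added the miss is 1.6 kcal/mol; this step is itself among the 101 steps counted.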